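Look at the drawing and start with the groups on the atoms that react: `O=[N+]([O-])c1ccc([C:5]#[N+:8][CH2-:6])cc1.N#C[C:3]#[C:4]C#N>>N#C[C:3]1=[C:4](C#N)[CH2:6][N:8]=[C:5]1c1ccc([N+](=O)[O-])cc1`.

The step drawn here, read from left to right, is a 1,3-dipolar cycloaddition of a nitrile ylide to an alkyne.

What sits on the ylide, `[CH2-:6][N+:8]#[C:5]c1ccc([N+](=O)[O-])cc1`? At C5 you find a phenyl ring that carries a nitro group para to C5, and a triple bond joins C5 to N8. N8 bears the formal positive charge. Beyond N8 stands C6, a methylene end with two hydrogens and the formal negative charge. And the alkyne, `N#C[C:3]#[C:4]C#N`? A triple bond joins its two carbons, C3 and C4, and each of them bears one cyano group.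

Which bonds must form? Two: C5-C3 joins the carbon that bears the phenyl ring to one alkyne carbon, and C6-C4 joins the methylene end to the other.

What is new in the product, `N#C[C:4]1=[C:3](C#N)[C:5](c2ccc([N+](=O)[O-])cc2)=[N:8][CH2:6]1`? A five-membered ring of C3, C4, C6, N8 and C5, closed by those two bonds. C3-C4, a triple bond in the alkyne, is a double bond in this ring, with a cyano group on each of its carbons. The carbon-nitrogen triple bond of the ylide is now a carbon-nitrogen double bond, which C5 shares with N8 beside its phenyl ring. C6 bears its two hydrogens, and the formal charges on N8 and C6 are gone.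

Electronic energies in the gas phase, barriers from the complex of the two partners; both levels on geometries from B3LYP-D3(BJ)/def2-SVP.

Between B3LYP-D3(BJ)/def2-SVP and ωB97M-V/def2-TZVP this step's barrier moves by +0.1 kcal/mol: from 2.3 kcal/mol to 2.4 kcal/mol.

Eight of ten of the 42 steps of its class computed alike show a move between +0.4 kcal/mol and +1.8 kcal/mol, with a median of +1.2 kcal/mol: this step lies under the lower end of that span.

The barrier at ωB97M-V/def2-TZVP of a next step computed alike is estimated by its barrier at B3LYP-D3(BJ)/def2-SVP with the class's median added, give or take 0.8 kcal/mol: in the class itself that held for eight of ten or more of the steps.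

Taken as it is, this step's barrier at B3LYP-D3(BJ)/def2-SVP misses the one at ωB97M-V/def2-TZVP by 0.1 kcal/mol; the class's median added gives a sum of 3.5 kcal/mol, 1.1 kcal/mol away: outside the allowance; for this one step adding the median widens the miss.

This step belongs to the 42 steps counted.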